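`FC(F)(F)[C:3]1=[CH:4][C@@H:9](c2ccc(Br)cc2)[O:5]1`

The reactant carries a trifluoromethyl group on C3 and a para-bromophenyl group on C9. C4, between these two carbons, bears one hydrogen, and C9 bears one hydrogen as well. The step as drawn is `FC(F)(F)[C:3]1=[CH:4][C@@H:9](c2ccc(Br)cc2)[O:5]1>>FC(F)(F)[C:3](/[CH:4]=[CH:9]/c1ccc(Br)cc1)=[O:5]`.

As drawn, from left to right, this step is a four-electron ring opening of a 2H-oxete.

What is the molecule on the left? It is a four-membered ring of C3, C4, C9 and O5. O5 joins C3 and C9 by single bonds, and the ring's double bond lies between C3 and C4. C9 is the saturated carbon of the ring and a stereocentre.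

What is the molecule on the right? It is an open chain, a trifluoromethyl ketone with a carbon-carbon double bond next to its carbonyl group. O5 is the carbonyl oxygen on C3, and C3 is bonded to the trifluoromethyl group and to C4. The double bond between C4 and C9 is drawn trans, with C3 and the para-bromophenyl group on opposite sides of it.

Which bonds differ between the two sides? O5-C9 breaks, and the ring opens. No new pair of atoms becomes bonded. O5-C3 rises to a double bond, C4-C9 rises to a double bond, and C3-C4 drops to a single bond.

What do the two ends of the broken bond hold on each side? O5 has two neighbours in the ring and one in the chain, C3. C9 has four neighbours in the ring and three in the chain: C4, its hydrogen and the para-bromophenyl group.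

A reaction energy is the difference between the reactant and the product, each at its lowest located minimum; one set of geometries, optimised at B3LYP-D3(BJ)/def2-SVP, serves both levels; the comparison is of electronic energies in the gas phase.

This step's reaction energy is -33.3 kcal/mol at B3LYP-D3(BJ)/def2-SVP and -33.9 kcal/mol at B3LYP-D3(BJ)/def2-TZVP; that is a shift of -0.6 kcal/mol.

Over 319 counted steps of this class, the same change of level shifts the reaction energy by -0.9 kcal/mol in the median, by -1.8 kcal/mol to -0.1 kcal/mol in eight of ten; among those counted, this step lies inside that span.

With a further step of this class in hand, take 0.9 kcal/mol off the value at B3LYP-D3(BJ)/def2-SVP, and the result estimates its reaction energy at B3LYP-D3(BJ)/def2-TZVP, give or take 0.9 kcal/mol, that span's farthest reach from its median; what the margin covers is the shift's spread among the counted steps, not the error of either level.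

This step by the rule: -33.3 kcal/mol less 0.9 kcal/mol comes to -34.2 kcal/mol, against -33.9 kcal/mol at B3LYP-D3(BJ)/def2-TZVP; 0.3 kcal/mol apart, inside the margin.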